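How high is the barrier when a nickel alkyl hands a hydrogen from its chain to the metal? The answer begins with the drawing, which gives the start and the end of the step: `[Ni:4]([CH2:1][CH2:3]c1c([nH]c(n(c1)C1CCCC1)=O)=O)(<-[C:6]1N(c2c(cc(C)cc2C)C)CCN1c1c(C)cc(cc1C)C)[Br:5]>>[NiH:4]<-1([Br:5])(<-[CH2:1]=[CH:3]1c1c([nH]c(n(C2CCCC2)c1)=O)=O)<-[C:6]1N(c2c(C)cc(C)cc2C)CCN1c1c(cc(C)cc1C)C`

The step is the loss of a beta hydrogen from a nickel alkyl to the metal. In the starting complex Ni4 carries the chain through C1, and C1-C3 links that carbon to C3, which bears H3 and a uracil ring with a cyclopentyl group on a ring nitrogen. As the drawing has it, Ni4-H3 forms, and C3-H3 breaks; C3 joins Ni4 as part of the bound alkene. Both energies and geometries were produced by OrbMol v2 (a neural network potential). The ligands of Ni4 at the start include a dimesityl imidazolidinylidene carbene and bromide. The carbene carbon C6 sits in a five-membered ring, and each nitrogen beside it bears a mesityl group. At the start H3 and C3 are held by Ni4 in an agostic contact, which the drawing leaves out. The end form keeps Br5 and C6 on Ni4, and the uracil ring stays on C3.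

The forecaster saw the structures, the type of step, the method and a remark on the start, and no number. The forecaster took the last open site on Ni4 to be filled already by the C3-H3 bond, with no costly opening of a site or rotation ahead, and pictured the step as a short slide of H3 onto the metal, which argued for a small barrier. The forecaster reasoned that an electron-poor metal held by a strong donor carbene, together with the ready formation of first-row metal-hydrogen bonds, left the C3-H3 bond already stretched. The mesityl groups crowded the metal but flanked the carbene plane and left the bromide side workable, and their main effect was judged to be a small resistance to the move of the alkene into a side-on position. The ring on C3 seemed helpful, for the new alkene gained conjugation with that electron-poor ring and the C3-H3 bond was weakened beside it. Against this the forecaster weighed the weaker side-on hold of a substituted carbon and the loss of both the agostic contact and the strong Ni4-C1 sigma bond. Nickel alkene hydrides were taken to lie slightly above their agostic alkyl partners, which pointed to a mildly uphill step. From an uphill step the forecaster expected a late saddle point, with Ni4-H3 already near its final length.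

The calculation takes the same step through the reactant form, the transition state and the product form. All three points were computed with paired spins, as a singlet. OrbMol v2 aims to copy ωB97M-V/def2-TZVPD, and a small network trained at that level on like steps corrected the electronic energies. Zero-point energy is left out of the electronic energies, and a hydrogen moves in this step. Gas-phase electronic energy is meant, measured from the first minimum. The path passes through a saddle point 3.0 kcal/mol above the start. The path was followed from a single starting conformer. On the barrier the forecaster gave 6.0 kcal/mol, which is 3.0 kcal/mol too high. The step ends 4.2 kcal/mol below its start. The guess of 3.0 kcal/mol for end minus start lay 7.2 kcal/mol too high. One barrier of the step, forward or back, is near the error of the method. Only this one step of the cycle was calculated.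

The geometry starts with the hydrogen in transit. Ni4-H3 is 1.64 Å in the reactant form, 1.44 Å at the saddle and 1.43 Å in the product form. For Ni4-H3 in the transition state the guess stood at 1.50 Å, 0.06 Å too long. In the reactant form C3-H3 stands at 1.19 Å, and Ni4-C3 is 2.13 Å in the reactant form. The alkene carbons C1 and C3 and the ligands C6 and Br5 complete the picture. In the reactant form Ni4-C1 is 1.89 Å, at the saddle point 2.01 Å, and in the reactant form C1-C3 is 1.48 Å, at the transition state 1.40 Å, in the product form 1.36 Å. Ni4-C6 comes to 1.90 Å in the transition structure, against 1.97 Å in the reactant form and 1.85 Å in the product form. At the transition state Ni4-Br5 measures 2.36 Å; it is 2.30 Å in the reactant form and 2.39 Å in the product form. On Ni4, C1 lies opposite C6 at the start and the former H3 opposite Br5 at the end; forms with the ligands rearranged were not examined. No length is given for C3-H3 in the transition structure, where the method is less certain.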